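A carbonyl group and a diazo group sit side by side in the reaction `COC(OC)[CH2:5][C:9](=O)[CH:8]=[N+:6]=[N-:3]>>COC(OC)[CH2:5][CH:8]=[C:9]=O.[N:6]#[N:3]`. The step drawn here, read from left to right, is a Wolff rearrangement. The reactant `COC([CH2:5][C:9](=O)[CH:8]=[N+:6]=[N-:3])OC` is a diazo ketone with a dimethyl acetal at the other end of its chain. Its carbonyl carbon C9 stands between two carbons: the diazo carbon C8, which bears one hydrogen, and the methylene carbon C5, which bears two hydrogens and is joined to the acetal carbon with its two methoxy groups. The diazo unit is a chain of three atoms, C8, N6 and N3, drawn with two double bonds; N6 carries a formal positive charge and N3 a formal negative charge. C9 has no bond to nitrogen, and C5 has no bond to C8: the two carbons are linked through C9 alone. Two bonds break in the step as drawn, and one forms. On the nitrogen side, C8-N6 breaks, and N6-N3 rises to a triple bond. These two nitrogens part from the carbon chain as the neutral molecule `N#N`, and both formal charges are gone. On the carbon side, C5-C9 breaks and C5-C8 forms in the same step, which places the methylene carbon on the former diazo carbon. C9-C8 rises to a double bond. The acetal carbon and its methoxy groups take part in none of these changes, and the carbonyl oxygen stays on C9. What is new in the product `COC(OC)[CH2:5][CH:8]=[C:9]=O` is a ketene unit: C9 now bears double bonds to C8 and to oxygen, and C8 bears C5 and its one hydrogen. In this class one molecule passes through the saddle point; level, geometries and harmonic frequencies: B3LYP-D3(BJ)/def2-SVP; an ideal gas, 298.15 K, 1 atm; barriers count from the reactant at its lowest located minimum. A Gibbs free energy of activation adds to the electronic barrier the changes in zero-point energy, thermal enthalpy and, times minus the temperature, entropy. The barrier goes from 43.4 kcal/mol in electronic energy to 38.0 kcal/mol in free energy: by -5.4 kcal/mol. One molecule keeps its translation and nearly all its rotation: the entropy term alone comes to -2.5 kcal/mol. Over 104 counted reactions of the class: a median of -4.9 kcal/mol, -5.6 kcal/mol to -3.6 kcal/mol for four in five; here it lies inside that range. What to try on a further reaction of the class: take off 4.9 kcal/mol, allow a margin of 1.3 kcal/mol; at least four cases in five stayed inside that. For this reaction the median correction gives 38.5 kcal/mol, the computed barrier 38.0 kcal/mol: a gap of 0.5 kcal/mol, inside the margin.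

How often such an estimate holds was counted on some computed cases of the class; for further cases it may hold less often.

B3LYP-D3(BJ)/def2-SVP puts this step's electronic barrier too high: on the same geometries ωB97M-V/def2-TZVP gives 32.3 kcal/mol.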